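`C[C:7](C)=[C:2](N)/[C:8](N)=[CH:9]\C`

Take the drawing first, as you would at the board. C7 carries two methyl groups, and C9 carries one methyl group and one hydrogen. The two inner carbons, C2 and C8, each carry an amino group. C7, C2, C8 and C9 sit in one chain, with a double bond at each end of it: one joins C7 to C2, the other joins C8 to C9. Here is the reaction as drawn: `C[C:7](C)=[C:2](N)/[C:8](N)=[CH:9]\C>>C[C:7]1(C)[C:2](N)=[C:8](N)[CH:9]1C`.

What changes? C7-C9 forms, and that new bond joins the two ends of the chain. C2-C7 drops to a single bond. C8-C9 drops to a single bond as well. C2-C8 rises to a double bond. Count the atoms of the ring in the drawn product and you get four, all of them carbon. The amino groups stay where they were, on the two carbons of the ring double bond.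

What would you say from these structures alone, with no computer at hand? One would expect a four-electron electrocyclic ring closure here. The forecaster reasoned that the whole change would run through a single cyclic transition state with no intermediate. The forecaster argued that the closure should be uphill, because a conjugated pi bond would be given up for one sigma bond in a four-membered ring. It reasoned that an uphill concerted step should have a transition state resembling the product, so that one was expected to lie late.

And the height of the step? The forecaster assumed the closure of a bare diene as its yardstick. The forecaster argued that the amino groups on C2 and C8 should soften the barrier relative to that yardstick. It thought that the methyl groups on C7 and C9 would help the closure too. The forecaster concluded that the barrier should come out below that of the bare diene.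

Now walk along the path with me and look at the molecule itself. One convention comes first: unless something else is named, an energy here is an electronic energy at B3LYP-D3(BJ)/def2-SVP in the gas phase, and a barrier is counted from the minimum at the reactant end of the path. You need one more for the bonds: by bond order is meant the Wiberg bond order in the IAO basis.

Where on the path is the top? The transition state comes at 60% of the stretch of the path in which the bonds change. Look there at the gap between the two ends of the chain, the atoms that must join. 60% into the stretch of the path in which the bonds change, the electronic energy at B3LYP-D3(BJ)/def2-SVP in the gas phase stands at 43.0 kcal/mol above the minimum at the reactant end of the path; C7-C9 is 2.23 Å long (bond order 0.51). Where does the new bond stand midway in its change? C7-C9 is half changed at 59% of the stretch of the path in which the bonds change. On the place of the saddle point, the blind forecast that the transition state would be late does not hold: judged by how far the bond changes have come, the transition state is central.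

How high is that top? The calculation finds a 43.0 kcal/mol barrier in electronic energy above the minimum at the reactant end of the path at B3LYP-D3(BJ)/def2-SVP in the gas phase. Beside it stands a 45.1 kcal/mol barrier in electronic energy above the minimum at the reactant end of the path at ωB97M-V/def2-TZVP//B3LYP-D3(BJ)/def2-SVP in the gas phase. For the height itself, the blind forecast of 36.0 kcal/mol for the barrier in electronic energy above the minimum at the reactant end of the path at B3LYP-D3(BJ)/def2-SVP in the gas phase came out 7.0 kcal/mol too low.

How many stages does the climb have? The blind forecast that the path would run in one stage holds: the path has a single stage.

Now go over the top and stay with the same two atoms, because the gap between them is still the thing to watch. 98% into the stretch of the path in which the bonds change, the electronic energy at B3LYP-D3(BJ)/def2-SVP in the gas phase stands at 24.3 kcal/mol above the minimum at the reactant end of the path; C7-C9 is 1.73 Å long (bond order 0.88). The point at 98% of that stretch is not the path's end: its energy stands 15.8 kcal/mol above the minimum at the product end of the path. The step comes with a reaction energy in electronic energy between the minima at the two ends of the path at B3LYP-D3(BJ)/def2-SVP in the gas phase that comes to 8.5 kcal/mol.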